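`c1ccc([CH:7]=[N+:6]=[N-:3])cc1.C[C:2]#[C:9]CO>>C[C:2]1=[C:9](CO)[C@H:7](c2ccccc2)[N:6]=[N:3]1`

`C[CH:7]=[N+:6]=[N-:3].C[C:2]#[C:9]CO>>C[C@@H:7]1[N:6]=[N:3][C:2](C)=[C:9]1CO`

Each of the two reactions drawn here, read from left to right, is a 1,3-dipolar cycloaddition of a diazo compound to an alkyne.

One group is swapped between the two drawings: C7 of the diazo compound carries a phenyl ring in the phenyl member and a methyl group in the methyl member. C7 also carries one hydrogen and is double-bonded to N6, the central nitrogen, which is formally positive; N6 is bonded in turn to N3, the terminal nitrogen, which is formally negative. The partner in both members is one alkyne: C2 and C9 are its triple-bonded carbons, C2 with a methyl group of its own and C9 with a hydroxymethyl group. In both members two bonds form, C7-C9 and N3-C2, and no bond breaks. C7-N6 drops to a single bond, and C9-C2 goes from triple to double. The swapped group stands directly on C7, one of the reacting atoms, an atom that gains a bond. The products are neutral five-membered rings made of C7, N6, N3, C2 and C9, with a double bond between the two nitrogens and another between C2 and C9. C7 is now the one saturated carbon of the ring, holding its hydrogen and the phenyl or methyl group.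

Two barriers that lie 1.0 kcal/mol or less apart count as too close to call; the two barriers have one kind of zero: the separated molecules; both kinds of energy rest on the geometries computed at B3LYP-D3(BJ)/def2-SVP, and the harmonic frequencies are computed there too; the level and the medium stay the same throughout: B3LYP-D3(BJ)/def2-SVP, in the gas phase; 298.15 K and 1 atm, ideal gas, are the conditions of the free energies; the free energy, unlike the electronic energy, counts that two separate molecules give up free motion to reach one saddle point.

In electronic energy one finds a barrier of 10.4 kcal/mol for the phenyl member and of 12.3 kcal/mol for the methyl member; between the two lies a gap of 1.9 kcal/mol, the phenyl member being the lower.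

For the phenyl member the barrier in free energy is 25.8 kcal/mol, for the methyl member it is 27.1 kcal/mol; the gap is 1.3 kcal/mol, and the lower barrier is the phenyl member's.

The change from electronic energy to free energy moves the phenyl member's barrier by +15.4 kcal/mol and the methyl member's by +14.8 kcal/mol; the gap between the two, counted as the methyl member's barrier less the phenyl member's, changes from +1.9 kcal/mol to +1.3 kcal/mol, by 0.6 kcal/mol.

Over 327 counted pairs, made of 313 reactions of this class, the same change of the kind of energy moves a barrier by 12.8 kcal/mol in the median and a pair's gap by 0.6 kcal/mol, sizes without sign; eight of ten gaps move by 1.1 kcal/mol or less; where the gap is called in electronic energy, in 226 pairs, the order holds in free energy in 196, turns in none and is too close to call in 30; the count holds this pair too.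

When a further pair of the class is taken up, the gap in free energy is usually found within 1.1 kcal/mol of the gap in electronic energy; the barriers themselves move at least twice as far: 12.8 kcal/mol in the median against 0.6 kcal/mol; none of these numbers says how accurate the harmonic treatment is.

This pair's gap moves by 0.6 kcal/mol, within the 1.1 kcal/mol that eight of ten keep; the phenyl member has the lower barrier in electronic energy and in free energy alike: the order holds.

How often such an estimate holds was counted on some computed cases of the class; for further cases it may hold less often.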